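`C/[N:3]=[C:2](\C)[CH:6]([NH2:1])[CH2:4]C`

A ring of six reacting atoms at the saddle point, C2, N3, H1, N1, C6 and C4, holds every bond change of this step, drawn as `C/[N:3]=[C:2](\C)[CH:6]([NH2:1])[CH2:4]C>>[H]/[N:1]=[CH:6]/[C:2](C)([NH:3]C)[CH2:4]C`. A carbon-carbon bond forms, a hydrogen-nitrogen bond forms, a carbon-carbon bond breaks, a hydrogen-nitrogen bond breaks, a carbon-nitrogen single bond becomes a double bond and a carbon-nitrogen double bond becomes a single bond: this step and the other members of its class, steps that start from one molecule, taken from two public data sets and computed anew, share this pattern of bonds. In the steps of one class the same bonds change and the same ones share an atom; the members have at most 10 non-hydrogen atoms.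

What is the starting molecule? It is an open-chain imine that also carries a primary amino group. The imine carbon C2 bears a methyl group and is bonded to C6, and the imine nitrogen N3 bears a methyl group of its own. C6 bears one hydrogen, the amino nitrogen N1 and an ethyl group, which is attached through its methylene carbon C4. H1 is one of the two hydrogens on N1.

Which bonds change between these named atoms? C6-C4 breaks and C4-C2 forms, which puts the ethyl group on C2. N1-H1 breaks and N3-H1 forms, which puts H1 on N3. C6-N1 rises to a double bond, and C2-N3 drops to a single bond.

What is new in the product, `[H]/[N:1]=[CH:6]/[C:2](C)([CH2:4]C)[NH:3]C`? C2 now bears the methyl group, the ethyl group, C6 and N3. N3 is a secondary amine nitrogen, bearing the former H1, its methyl group and C2. C6 and N1 make up a new imine, with one hydrogen left on each atom.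

One level throughout, B3LYP-D3(BJ)/def2-SVP, geometries and harmonic frequencies included; 298.15 K, an ideal gas at 1 atm; in this class one molecule passes through the saddle point; each barrier is taken from the minimum at the reactant end of the path. Zero-point energy, thermal enthalpy and entropy all change on the way up; the first two changes, and minus the temperature times the third, make the electronic barrier a free energy of activation. For this step the calculation gives 54.7 kcal/mol in electronic energy and 52.7 kcal/mol in free energy: its correction is -2.0 kcal/mol. 39 steps of the class are counted: their median correction is -3.1 kcal/mol, and four of five run from -4.5 kcal/mol to -2.0 kcal/mol; this step's correction lies at the upper end of that range. The rule to carry over: electronic barrier less 3.1 kcal/mol gives the barrier in free energy, within 1.4 kcal/mol for at least four in five counted steps. Tried on this step: 54.7 kcal/mol with 3.1 kcal/mol taken off comes to 51.6 kcal/mol; the calculation gives 52.7 kcal/mol: 1.1 kcal/mol off, inside the margin.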